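`C=[C:1]([O:7]C)[N:6](CN)[NH2:2]`

Bonds to make and break. O7-H2 forms. C1-O7 breaks. N2-H2 breaks. That is the whole ledger of bonds made and broken, and I take it as fixed.

Now the structures. The reactant is `C=[C:1]([O:7]C)[N:6](CN)[NH2:2]`. C1 is a vinylic carbon. It carries the methoxy oxygen O7 and the nitrogen N6. N6 bears an aminomethyl group and the terminal nitrogen N2. H2 sits on N2. I trace the chain: H2, N2, N6, C1, O7. Five atoms. At the saddle point these reacting atoms form a ring of five.

What leaves? O7 takes H2 and departs with its methyl group as methanol, `C[OH:7]`. What stays is `[H]/[N:2]=[N+:6](\CN)[C-:1]=C`. As drawn, N2 and N6 now share a double bond, N6 has a formal positive charge, and C1 has a formal negative charge beside its methylene end. One molecule in, two out.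

The saddle point and the minima on both sides were optimised at B3LYP-D3(BJ)/def2-SVP. Every other level is a single point on those geometries.

My questions. How high is the climb at the geometry's own level? What do the other levels give for the same climb? How does the number move from level to level?

I need a convention: barriers are counted from the minimum at the reactant end of the path; unless something else is named they are given in electronic energy, in the gas phase, at B3LYP-D3(BJ)/def2-SVP.

I start at home. The calculation gives a barrier of 63.5 kcal/mol in electronic energy above the minimum at the reactant end of the path at B3LYP-D3(BJ)/def2-SVP in the gas phase.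

Next I leave out the dispersion term and keep the basis set. The calculation gives a barrier of 62.9 kcal/mol in electronic energy above the minimum at the reactant end of the path at B3LYP/def2-SVP//B3LYP-D3(BJ)/def2-SVP in the gas phase.

Then the two levels with the triple-zeta basis set. One of them yields a barrier of 69.2 kcal/mol in electronic energy above the minimum at the reactant end of the path at M06-2X/def2-TZVP//B3LYP-D3(BJ)/def2-SVP in the gas phase. The other yields a barrier of 68.4 kcal/mol in electronic energy above the minimum at the reactant end of the path at ωB97M-V/def2-TZVP//B3LYP-D3(BJ)/def2-SVP in the gas phase.

Now the energy of the step from end to end. At home the calculation gives a reaction energy in electronic energy between the minima at the two ends of the path at B3LYP-D3(BJ)/def2-SVP in the gas phase that comes to 53.8 kcal/mol. I go on in my order of levels and find a reaction energy in electronic energy between the minima at the two ends of the path at B3LYP/def2-SVP//B3LYP-D3(BJ)/def2-SVP in the gas phase that comes to 52.1 kcal/mol. Then comes a reaction energy in electronic energy between the minima at the two ends of the path at M06-2X/def2-TZVP//B3LYP-D3(BJ)/def2-SVP in the gas phase that comes to 57.5 kcal/mol. The fourth level gives a reaction energy in electronic energy between the minima at the two ends of the path at ωB97M-V/def2-TZVP//B3LYP-D3(BJ)/def2-SVP in the gas phase that comes to 57.3 kcal/mol.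

Now the shifts of the barrier, same order. By the calculation, going from B3LYP-D3(BJ)/def2-SVP to B3LYP/def2-SVP//B3LYP-D3(BJ)/def2-SVP, in electronic energy in the gas phase, moves the barrier, counted from the minimum at the reactant end of the path, by 0.6 kcal/mol, which counts as about the same. Next, going from B3LYP-D3(BJ)/def2-SVP to M06-2X/def2-TZVP//B3LYP-D3(BJ)/def2-SVP, in electronic energy in the gas phase, raises the barrier, counted from the minimum at the reactant end of the path, by 5.7 kcal/mol. Finally, going from B3LYP-D3(BJ)/def2-SVP to ωB97M-V/def2-TZVP//B3LYP-D3(BJ)/def2-SVP, in electronic energy in the gas phase, raises the barrier, counted from the minimum at the reactant end of the path, by 4.9 kcal/mol.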